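Student: What happens to the atoms in `C[C@@:2]1(c2ccncc2)[CH2:1][CH:5]=[N:4]1>>C/[C:2](c1ccncc1)=[N:4]\[CH:5]=[CH2:1]` on the way from the ring to the open chain?

Tutor: Let us take it slowly, and start with the bonds that have to be made and broken. C1-C2 breaks. C1-C5 rises to a double bond. N4-C2 rises to a double bond. C5-N4 drops to a single bond. One bond is broken here, and no pair of atoms that starts apart ends up joined.

Now read the two structures. The reactant holds a four-membered ring with one nitrogen and three carbons. C2 is bonded to C1 and N4 and carries a methyl group and a pyridine ring. C1 is a methylene carbon, bonded to C2 and C5. C5 carries one hydrogen and is double-bonded to N4. On the other side of the arrow the ring is gone. The atoms now form a chain that runs C2, N4, C5, C1: C2 still holds its methyl group and its pyridine ring, N4 links C2 to C5, and C1 is a methylene end on C5. C2 starts as a carbon with four neighbours and ends with three. C1 starts with two neighbours among the heavy atoms and ends with one.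

The step drawn here, read from left to right, is a four-electron ring opening of a 1-azetine.

Now to the numbers. We need two conventions for them. Energies are given in electronic energy at B3LYP-D3(BJ)/def2-SVP in the gas phase, unless something else is named, and a barrier is counted from the minimum at the reactant end of the path. Also, by bond order is meant the Wiberg bond order in the IAO basis. The path runs in one stage.

With those in hand, keep your eye on C1-C2, the bond that has to break. 6% into the stretch of the path in which the bonds change, the electronic energy at B3LYP-D3(BJ)/def2-SVP in the gas phase stands at 13.2 kcal/mol above the minimum at the reactant end of the path; C1-C2 is 1.78 Å long (bond order 0.89).

Where does the transition state lie? The transition state comes at 47% of the stretch of the path in which the bonds change. How high does it stand? The calculation gives a barrier in electronic energy above the minimum at the reactant end of the path at B3LYP-D3(BJ)/def2-SVP in the gas phase that comes to 31.6 kcal/mol. Beside it stands a barrier in electronic energy above the minimum at the reactant end of the path at ωB97M-V/def2-TZVP//B3LYP-D3(BJ)/def2-SVP in the gas phase that comes to 36.7 kcal/mol.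

At what point of the stretch is C1-C2 half changed? C1-C2 is half changed at 48% of the stretch of the path in which the bonds change. Now go back to C1-C2 and read its length and its bond order once again. 49% into the stretch of the path in which the bonds change, the electronic energy at B3LYP-D3(BJ)/def2-SVP in the gas phase stands at 31.6 kcal/mol above the minimum at the reactant end of the path; C1-C2 is 2.18 Å long (bond order 0.50). At 49% of that stretch the path is not yet at its end: the energy there lies 42.1 kcal/mol above the minimum at the product end of the path. The step as a whole carries a reaction energy of -10.5 kcal/mol in electronic energy between the minima at the two ends of the path at B3LYP-D3(BJ)/def2-SVP in the gas phase.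

How far has the bond change come at the transition state? Judged by how far the bond change has come at the transition state, 49% (under 40% early, over 60% late), the transition state is central; the per cent of the stretch says where it lies on the way, which is another measure.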